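`C[Se@@:4](=[O:5])[CH2:9]/[CH:8]=[CH:6]/c1ccccc1Cl`

Se4 carries a methyl group, the oxygen O5 and the methylene carbon C9. C9 is joined to C8, C8 is double-bonded to C6, and C6 bears an ortho-chlorophenyl ring. What has to change can be read from the reaction as drawn: `C[Se@@:4](=[O:5])[CH2:9]/[CH:8]=[CH:6]/c1ccccc1Cl>>C[Se:4][O:5][C@H:6](c1ccccc1Cl)[CH:8]=[CH2:9]`. C6-O5 forms and C9-Se4 breaks. C8-C9 rises to a double bond, while C6-C8 and Se4-O5 each drop to a single bond. At the transition state the reacting atoms form a ring of five atoms.

As drawn, from left to right, this step is a [2,3]-sigmatropic rearrangement of an allylic sulfoxide or selenoxide (the Mislow-Evans type).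

How hard should this shift be? The forecaster reasoned that the long and weak selenium-carbon bond would stretch easily. It reasoned that the oxygen on selenium would be a ready nucleophile. The forecaster thought that the aryl group on C6 would stabilise any small positive character at the attacked carbon. The barrier should therefore be low. And where should the step end? The forecaster argued that exchanging a weak selenium-oxygen double bond for a single bond and a strong new carbon-oxygen bond would pay. It reasoned that the lost conjugation between ring and alkene would take back part of that gain. The forecaster expected a step that runs downhill on balance.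

How high is the barrier, and counted from where? Barriers are counted from the reactant at its lowest located minimum; unless something else is named they are given in electronic energy, in the gas phase, at ωB97M-V/def2-TZVP//B3LYP-D3(BJ)/def2-SVP. The calculation gives a 17.2 kcal/mol barrier in electronic energy above the reactant at its lowest located minimum at ωB97M-V/def2-TZVP//B3LYP-D3(BJ)/def2-SVP in the gas phase. The blind forecast of 13.0 kcal/mol for the barrier in electronic energy above the reactant at its lowest located minimum at ωB97M-V/def2-TZVP//B3LYP-D3(BJ)/def2-SVP in the gas phase lies 4.2 kcal/mol under the calculated value.

Does the starting point matter? The path has a reactant end of its own, and from that minimum the count comes to a 15.8 kcal/mol barrier in electronic energy above the minimum at the reactant end of the path at ωB97M-V/def2-TZVP//B3LYP-D3(BJ)/def2-SVP in the gas phase.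

What happens when the geometries stay and the level changes? With the saddle point and the minima on both sides kept as optimised at B3LYP-D3(BJ)/def2-SVP, the barrier in electronic energy above the reactant at its lowest located minimum in the gas phase comes to 8.1 kcal/mol at B3LYP-D3(BJ)/def2-SVP, 11.2 kcal/mol at B3LYP-D3(BJ)/def2-TZVP, 14.9 kcal/mol at M06-2X/6-31G(d), 19.0 kcal/mol at ωB97X-D/def2-TZVP and 17.2 kcal/mol at ωB97M-V/def2-TZVP. How large is each move away from the level of the geometries? To begin with, going from B3LYP-D3(BJ)/def2-SVP to B3LYP-D3(BJ)/def2-TZVP//B3LYP-D3(BJ)/def2-SVP, in electronic energy in the gas phase, raises the barrier, counted from the reactant at its lowest located minimum, by 3.1 kcal/mol. Next, going from B3LYP-D3(BJ)/def2-SVP to M06-2X/6-31G(d)//B3LYP-D3(BJ)/def2-SVP, in electronic energy in the gas phase, raises the barrier, counted from the reactant at its lowest located minimum, by 6.8 kcal/mol. Finally, going from B3LYP-D3(BJ)/def2-SVP to ωB97X-D/def2-TZVP//B3LYP-D3(BJ)/def2-SVP, in electronic energy in the gas phase, raises the barrier, counted from the reactant at its lowest located minimum, by 10.9 kcal/mol.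

What does a surrounding continuum do to the count? Going from the gas phase to a conductor-like polarizable continuum model of toluene at B3LYP-D3(BJ)/def2-SVP, in electronic energy, raises the barrier, counted from the reactant at its lowest located minimum, by 1.6 kcal/mol. Similarly, going from the gas phase to the SMD (solvation model based on density) continuum model of toluene at B3LYP-D3(BJ)/def2-SVP, in electronic energy, raises the barrier, counted from the reactant at its lowest located minimum, by 1.9 kcal/mol. In the same way, going from the gas phase to a conductor-like polarizable continuum model of acetonitrile at B3LYP-D3(BJ)/def2-SVP, in electronic energy, raises the barrier, counted from the reactant at its lowest located minimum, by 2.9 kcal/mol. Lastly, going from the gas phase to the SMD (solvation model based on density) continuum model of acetonitrile at B3LYP-D3(BJ)/def2-SVP, in electronic energy, raises the barrier, counted from the reactant at its lowest located minimum, by 3.1 kcal/mol.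

Where does the step lead? The path shows a -16.3 kcal/mol reaction energy in electronic energy between the minima at the two ends of the path at B3LYP-D3(BJ)/def2-SVP in the gas phase. It also shows a -14.3 kcal/mol reaction energy in electronic energy between the minima at the two ends of the path at ωB97M-V/def2-TZVP//B3LYP-D3(BJ)/def2-SVP in the gas phase. The two sides have a -13.1 kcal/mol reaction energy in electronic energy between the separate, relaxed molecules of the two sides at ωB97M-V/def2-TZVP//B3LYP-D3(BJ)/def2-SVP in the gas phase. The blind forecast of -9.0 kcal/mol for the reaction energy in electronic energy between the separate, relaxed molecules of the two sides at ωB97M-V/def2-TZVP//B3LYP-D3(BJ)/def2-SVP in the gas phase lies 4.1 kcal/mol over the calculated value.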